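`C/[CH:5]=[CH:2]\[CH2:7][O:8]/[CH:4]=[CH:6]/C(F)(F)F`

Let us draw the ring of six reacting atoms on the board, going round: C5, C2, C7, O8, C4, C6, and back to C5. In the reactant, `C/[CH:5]=[CH:2]\[CH2:7][O:8]/[CH:4]=[CH:6]/C(F)(F)F`, five of these six links are already bonds, and the gap lies between C6 and C5. C5 carries a methyl group, and C6 carries the trifluoromethyl group. The product is `C[C@@H:5]([CH:2]=[CH2:7])[C@H:6](C(F)(F)F)[CH:4]=[O:8]`.

We read the changes off the two drawings. C6-C5 forms. O8-C7 breaks. Around them the double bonds shift: C4-O8 rises to a double bond and so does C7-C2, while C6-C4 drops to a single bond and C2-C5 does the same. In the calculation the six reacting atoms take a chair shape at the transition state.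

What is open, then? Do the bond that forms and the bond that breaks change together, or one after the other? Where on the path does the top lie? How high is it?

Two conventions go up in the corner of the board, and then we walk. For the energies, barriers are counted from the minimum at the reactant end of the path; unless something else is named they are given in electronic energy, in the gas phase, at B3LYP-D3(BJ)/def2-SVP. For the bonds, bond orders are Wiberg bond orders in the IAO basis.

We set out from the reactant end and stop on the way up, looking at the gap between the two carbon ends and at the link from oxygen to its methylene carbon: 26% into the stretch of the path in which the bonds change, the electronic energy at B3LYP-D3(BJ)/def2-SVP in the gas phase stands at 23.3 kcal/mol above the minimum at the reactant end of the path; C6-C5 is 2.54 Å long (bond order 0.13), O8-C7 is 1.80 Å long (0.58).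

Where does the top come? In the calculation, the transition state lies at 40% of the stretch of the path in which the bonds change. The height of that point is a barrier in electronic energy above the minimum at the reactant end of the path at B3LYP-D3(BJ)/def2-SVP in the gas phase that comes to 25.7 kcal/mol. On the same geometries, the second level yields a barrier in electronic energy above the minimum at the reactant end of the path at ωB97M-V/def2-TZVP//B3LYP-D3(BJ)/def2-SVP in the gas phase that comes to 31.7 kcal/mol.

Now we go over to the product side and look at the same two contacts again, asking what remains of the old link and what there is of the new one: 77% into the stretch of the path in which the bonds change, the electronic energy at B3LYP-D3(BJ)/def2-SVP in the gas phase stands at 13.6 kcal/mol above the minimum at the reactant end of the path; C6-C5 is 1.98 Å long (bond order 0.69), O8-C7 is 2.35 Å long (0.08).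

That leaves the question of sequence between the two bonds, and for it we take the computed bond orders over the whole stretch. O8-C7 reaches half of its change at 34% of the stretch of the path in which the bonds change. C6-C5 reaches half of its change at 57% of that stretch. As for the sequence itself, along the path O8-C7 changes before C6-C5.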